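The phenyl member: `c1ccc([C:8]#[N+:2][CH2-:6])cc1.Clc1cccc([C:4]#[CH:1])c1>>Clc1cccc([C:4]2=[CH:1][CH2:6][N:2]=[C:8]2c2ccccc2)c1`

The hydrogen member: `[CH:8]#[N+:2][CH2-:6].Clc1cccc([C:4]#[CH:1])c1>>Clc1cccc([C:4]2=[CH:1][CH2:6][N:2]=[CH:8]2)c1`

Each of the two reactions drawn here, read from left to right, is a 1,3-dipolar cycloaddition of a nitrile ylide to an alkyne.

The single change between the two structures sits on C8: the phenyl member carries a phenyl group there, the hydrogen member a hydrogen. C8 is one of the atoms that takes on a new bond, which puts the varied group directly on a reacting atom. Everything else is shared. Each ylide is a three-atom chain of C8, N2 and C6, with C8 triple-bonded to N2, a formal positive charge on N2 and a formal negative charge on C6, a methylene end. The partner in both reactions is the same terminal alkyne: C1 carries a hydrogen, and C4 carries a benzene ring with a chlorine meta to the alkyne. That chlorine stands out on the ring, away from the reacting atoms.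

Two bonds form, the same two in both reactions: C8-C4 and C6-C1. Nothing is drawn as breaking. C4-C1, a triple bond in the alkyne, is drawn as a double bond in the product, and the carbon-nitrogen triple bond of the ylide is likewise drawn as a double bond there.

Each product is a five-membered ring of four carbons and one nitrogen, with two double bonds and one methylene group. In both products the chlorophenyl ring stands on C4, and the neighbouring ring atom C8 keeps its phenyl group or its hydrogen.

Each structure is the one optimised at B3LYP-D3(BJ)/def2-SVP, whatever the level of its energy; electronic energy and the gas phase hold for every barrier here; a barrier means, for both members, the height above the separated molecules; a gap is called only where it is larger than 1.0 kcal/mol.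

The phenyl member's barrier stands at 6.5 kcal/mol and the hydrogen member's at 9.2 kcal/mol at M06-2X/def2-TZVP, a gap of 2.7 kcal/mol with the phenyl member as the lower.

At ωB97M-V/def2-TZVP the barrier is 7.2 kcal/mol for the phenyl member and 8.8 kcal/mol for the hydrogen member; between the two lies a gap of 1.6 kcal/mol, the phenyl member being the lower.

Set against M06-2X/def2-TZVP, ωB97M-V/def2-TZVP moves the phenyl member's barrier by +0.7 kcal/mol and the hydrogen member's by -0.4 kcal/mol; the gap between the two, counted as the hydrogen member's barrier less the phenyl member's, changes from +2.7 kcal/mol to +1.6 kcal/mol, by 1.1 kcal/mol.

Taking the counted pairs of the class together, 173 pairs of 185 reactions, the sizes of the moves have these medians: 0.4 kcal/mol for a barrier, 0.2 kcal/mol for a gap; for eight of ten gaps the move is 0.3 kcal/mol or less; where the gap is called at M06-2X/def2-TZVP, in 101 pairs, the order holds at ωB97M-V/def2-TZVP in 97, turns in none and is too close to call in 4; this pair is one of those counted.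

As for a further pair of this class, the estimate of the gap at ωB97M-V/def2-TZVP is the gap at M06-2X/def2-TZVP, to within 0.3 kcal/mol in eight cases of ten; the barriers themselves move at least twice as far: 0.4 kcal/mol in the median against 0.2 kcal/mol; what is counted is how the change of level carries through a pair, not the error of either level.

Here the gap moves by 1.1 kcal/mol and so lies beyond the 0.3 kcal/mol that eight of ten keep; the phenyl member has the lower barrier at M06-2X/def2-TZVP and at ωB97M-V/def2-TZVP alike: the order holds.

How often such an estimate holds was counted on some computed cases of the class; for further cases it may hold less often.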